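What do the drawn structures say before any number is asked for? The reactant `OC1CN([CH:9]=[O:8])[CH2:4]1` is a four-membered ring of one nitrogen and three carbons. The nitrogen carries a formyl group, made of C9 and O8. C4 is a ring carbon bonded to that nitrogen, and it bears H4. The ring carbon next to C4 carries a hydroxyl group, which takes no part in the listed changes. The product `O[C@@H]1CN2[C@H:9]([OH:8])[C@H:4]12` is one molecule.

Which bonds must change? C4-C9 forms, so a three-membered ring of C4, C9 and the nitrogen closes onto the four-membered ring. C4-H4 breaks. O8-H4 forms, which gives a hydroxyl group on C9. C9-O8 drops to a single bond. The four reacting atoms C4, H4, O8 and C9 make up a ring of four at the transition state.

What would one guess from the structures alone? The forecaster reasoned that the product should lie high above the reactant, because the conjugation of the nitrogen with the formyl group would be given up and two small fused rings would be made. The forecaster inferred that the transition state should be product-like. It reasoned that C4-H4 should be considerably stretched there, and that O8-H4 should be fairly short. The forecaster concluded that O8-H4 would be the further along of the two bonds to hydrogen. The forecaster argued that a hydrogen shift in a four-centre array should be costly, since the hydrogen could not overlap well with both partners, so a very high barrier was expected.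

How long are the three bonds at the saddle point? The calculation gives C4-C9 at 1.74 Å and O8-H4 at 1.32 Å and C4-H4 at 1.49 Å at the transition state. For scale, the calculation gives a C4-H4 distance of 1.10 Å in the reactant as the data set optimised it and an O8-H4 distance of 0.98 Å in the product as the data set optimised it. On the breaking bond: the blind forecast of 1.40 Å for C4-H4 at the transition state came out 0.09 Å too short, which counts as a hit. On the forming bond to oxygen: the forecast of 1.20 Å for O8-H4 came out 0.12 Å too short, which counts as a hit.

Lengths of different kinds of bond are awkward to set side by side, and a common measure is needed: by bond order is meant the Wiberg bond order in the IAO basis, by charge the IAO charge, at B3LYP-D3(BJ)/def2-SVP on the data set's geometries. How far has each bond to hydrogen come? The calculation has it that C4-H4 has made 67% of its change in bond order at the transition state, and O8-H4 has made 38% of its change in bond order. On which of these two is further along: the blind forecast that O8-H4 would be further along than C4-H4 at the transition state does not hold: at the transition state, C4-H4 is further along than O8-H4. And the new carbon-carbon bond? Here C4-C9 has made 49% of its change in bond order at the transition state, and at the transition state, C4-C9 is less advanced than C4-H4. Where does that put the saddle point between the two sides? By the calculation the three forming and breaking bonds have made 52% of their change in bond order on average at the transition state, and the saddle point is central.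

What is the character of the hydrogen held between carbon and oxygen? The calculation puts 0.14 e on H4 in the reactant as the data set optimised it and 0.36 e on H4 at the transition state. On the oxygen it puts -0.47 e on O8 in the reactant as the data set optimised it and -0.62 e on O8 at the transition state.

Only now the energies, and a convention is needed for them: barriers are counted from the reactant as the data set optimised it; unless something else is named they are given in electronic energy, in the gas phase, at B97-D3/def2-mSVP. The energies at B97-D3/def2-mSVP are those of the data set of Grambow, Pattanaik and Green; the set checked that the motion of the imaginary mode fits the bonds that change and reports no path followed down from the saddle point; bond orders, charges and any energy named at B3LYP-D3(BJ)/def2-SVP are ours, on the data set's geometries. How high is the climb? The calculation gives a barrier of 102.3 kcal/mol in electronic energy at B97-D3/def2-mSVP in the gas phase (above the reactant as the data set optimised it). On that height: the blind forecast of 70.0 kcal/mol for the barrier in electronic energy at B97-D3/def2-mSVP in the gas phase (above the reactant as the data set optimised it) came out 32.3 kcal/mol too low. How do the two sides compare? The calculation gives a reaction energy of 38.2 kcal/mol in electronic energy at B97-D3/def2-mSVP in the gas phase (between the two sides as the data set optimised them). For the way back the calculation gives a reverse barrier of 64.1 kcal/mol in electronic energy at B97-D3/def2-mSVP in the gas phase (above the product as the data set optimised it).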